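Groups at the reacting atoms, as drawn in `CC/[N:4]=[C:6](\C)[O:1][C:5](C)=O>>CC[N:4]([C:6](C)=[O:1])[C:5](C)=O`: N4 carries an ethyl group and is double-bonded to C6; C6 carries a methyl group and O1; O1 links C6 to C5; C5 carries a methyl group and a carbonyl oxygen. The step drawn here, read from left to right, is a Mumm rearrangement.

The reactant is an open-chain molecule with two carbons joined through O1. C6 is double-bonded to nitrogen and single-bonded to oxygen, and C5 is an acyl carbon, so an acetyl group sits on oxygen. N4 has two carbon neighbours as drawn, the ethyl group and C6, and no bond to C5. The ethyl group and the methyl group on C6 stand on the same side of the N4-C6 double bond, which places O1 across that bond from the ethyl group. N4 and O1 are both attached to C6, so the two atoms that trade C5 are neighbours of one carbon. Neither side of the reaction has a ring, and neither carries a formal charge.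

Four bonds change. N4-C5 forms and O1-C5 breaks, so the acetyl group passes from O1 to N4 with its methyl group and carbonyl oxygen untouched. C6-O1 rises to a double bond and C6-N4 drops to a single bond. The bonds of the ethyl group and of the methyl group on C6 stay out of the list of changes. New in the product `CC[N:4]([C:6](C)=[O:1])[C:5](C)=O`: N4 bears three carbons, the ethyl group, C5 and C6, and O1 is now a carbonyl oxygen on C6, which gives an imide with two acetyl groups on one nitrogen.

The geometries come from B3LYP-D3(BJ)/def2-SVP; the barriers, electronic energies in the gas phase, count from the reactant at its lowest located minimum. Between B3LYP/def2-SVP and B3LYP-D3(BJ)/def2-SVP this step's barrier moves by -0.9 kcal/mol: from 19.0 kcal/mol to 18.1 kcal/mol. Eight of ten of the 52 steps of its class computed alike show a move between -1.8 kcal/mol and +0.3 kcal/mol, with a median of -0.9 kcal/mol: this step lies inside that span. Add the class's median to a barrier at B3LYP/def2-SVP: in eight of ten or more of these steps the sum lay within 1.2 kcal/mol of the barrier at B3LYP-D3(BJ)/def2-SVP; on a next step of the class allow for as much. For this step the sum is 18.1 kcal/mol and the barrier at B3LYP-D3(BJ)/def2-SVP 18.1 kcal/mol: 0.0 kcal/mol apart, within the allowance; taken as it is, the barrier at B3LYP/def2-SVP misses that at B3LYP-D3(BJ)/def2-SVP by 0.9 kcal/mol; this step is one of the 52 steps counted.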